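Groups, straight from the labelled reaction `CO/[CH:5]=[CH:7]\[O:4][CH2:2]/[CH:3]=[CH:8]/C>>CO[C@H:5]([C@@H:8](C)[CH:3]=[CH2:2])[CH:7]=[O:4]`: on the left, a methoxy group sits on C5 and a methyl group on C8, and those two carbons are the ends of one six-atom chain, C5, C7, O4, C2, C3, C8. C5 and C7 share a double bond, C7 carries O4, O4 carries the methylene carbon C2, and C2 is attached to C3, which shares a double bond with C8. So the left side is an allyl vinyl ether: O4 is the one oxygen in the chain, with the vinyl part on one side of it and the allyl part on the other. As drawn, the methoxy oxygen and O4 stand on the same side of the C5-C7 double bond, while the methyl group and C2 stand on opposite sides of the C3-C8 double bond. C5, C7, C3 and C8 each carry one hydrogen, and C2 carries two.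

Now the right side. C7 is an aldehyde carbon with O4 doubly bonded to it, C2 is a terminal methylene joined to C3 by a double bond, and C5 and C8 are directly bonded. C5 keeps its methoxy group, C8 keeps its methyl group, and the two are neighbouring stereocentres, each drawn with a defined configuration. One carbon-carbon bond forms and one carbon-oxygen bond breaks in this single step. Neither side of the reaction has a ring as drawn. At the saddle point the reacting atoms form a ring of six atoms, in a boat shape.

No structure was relaxed in a solvent: each number there rests on single points at the gas-phase geometries and is set against the gas phase; energies are electronic, at B3LYP-D3(BJ)/def2-SVP, the barrier counted from the minimum at the reactant end of the path; 0.5 kcal/mol or less counts as about the same. The calculation gives this step a barrier of 25.6 kcal/mol in the gas phase. Acetonitrile lowers the barrier by 1.4 kcal/mol in the conductor-like model and lowers it by 0.9 kcal/mol in SMD. Toluene lowers the barrier by 0.8 kcal/mol in the conductor-like model and lowers it by 0.6 kcal/mol in SMD. Acetonitrile leaves the barrier 0.6 kcal/mol below where toluene leaves it, both in the conductor-like model. By charge is meant the IAO charge. The labelled atoms are the six chain atoms C5, C7, O4, C2, C3 and C8: at them C5-C8 forms, O4-C2 breaks, C7-O4 rises to a double bond, C2-C3 rises to a double bond, C5-C7 drops to a single bond and C3-C8 drops to a single bond. Signs aside, the labelled atoms bear 0.27 e more charge at the transition state than at the reactant end of the path. Of every 100 steps computed alike whose labelled atoms bear over 0.10 e more charge, signs aside, at the transition state, acetonitrile in the conductor-like model lowers the barrier in 64, leaves it about the same in 20 and raises it in 16: this step is one of the 64 with the lower barrier; in SMD acetonitrile lowers this step's barrier. On the same geometries the more reliable ωB97M-V/def2-TZVP gives this step a gas-phase barrier of 33.5 kcal/mol.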